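`C/[C:1](C1OCCO1)=[S+:2]\[O-:3].COC(=O)[CH:7]=[CH2:6]>>COC(=O)[C@H:7]1[O:3][S:2][C@:1](C)(C2OCCO2)[CH2:6]1`

`C/[C:1](CC#N)=[S+:2]\[O-:3].COC(=O)[CH:7]=[CH2:6]>>COC(=O)[C@H:7]1[O:3][S:2][C@:1](C)(CC#N)[CH2:6]1`

The pair shown is made of two reactions of a single class: from left to right as drawn, a 1,3-dipolar cycloaddition of a sulfine (a thiocarbonyl oxide) to an alkene each time.

One thing is swapped between the two drawings, the group on C1: a 1,3-dioxolan-2-yl ring in the 1,3-dioxolan-2-yl member, a cyanomethyl chain in the cyanomethyl member. Left-hand side, both members: two separate molecules. One is the sulfine, with C1 double-bonded to S2, S2 bonded to O3, a formal plus charge on S2 and a formal minus charge on O3; C1 also carries a methyl group and the swapped group. The other is methyl acrylate in both members: C6 is its methylene end, double-bonded to C7, and C7 has the ester group. Right-hand side, both members: one molecule with a five-membered ring made of C1, S2, O3, C7 and C6, and no formal charges. New on this side are C1-C6 and O3-C7, the two bonds that form. C1-S2 drops to a single bond. C6-C7 drops to a single bond too. Note for later: the swapped group sits directly on C1 on both sides, on an atom whose bonds change. In the 1,3-dioxolan-2-yl member it is attached through the ring carbon between the two oxygens; in the cyanomethyl member it is attached through its methylene carbon, which has the cyano group on it.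

Structures are not part of the comparison: reactants and products are those optimised at B3LYP-D3(BJ)/def2-SVP for both levels; the four reaction energies are electronic energies, computed for the gas phase; a difference of 1.0 kcal/mol or less is too close to call; above that, the lower reaction energy is the more negative or less positive one; for both members the reaction energy is taken between the separate, relaxed molecules of the two sides, right-hand side less left-hand side.

For the reaction energy at M06-2X/def2-TZVP the calculation returns -34.6 kcal/mol for the 1,3-dioxolan-2-yl member and -30.8 kcal/mol for the cyanomethyl member: a difference of 3.8 kcal/mol, and the 1,3-dioxolan-2-yl member lies lower.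

Taken at ωB97M-V/def2-TZVP, the reaction energy is -34.5 kcal/mol in the 1,3-dioxolan-2-yl member's case and -30.5 kcal/mol in the cyanomethyl member's: the 1,3-dioxolan-2-yl member is lower in reaction energy by 4.0 kcal/mol.

Run the cyanomethyl member's reaction forwards and the 1,3-dioxolan-2-yl member's backwards, on paper: the energy of that exchange is the cyanomethyl member's reaction energy less the 1,3-dioxolan-2-yl member's.

Between M06-2X/def2-TZVP and ωB97M-V/def2-TZVP the shifts in reaction energy are +0.1 kcal/mol for the 1,3-dioxolan-2-yl member, +0.3 kcal/mol for the cyanomethyl member: the difference goes from +3.8 kcal/mol to +4.0 kcal/mol, a change of 0.2 kcal/mol.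

In this class, where 480 pairs of 376 reactions are counted, a pair's difference changes by a median of 0.3 kcal/mol, against 0.6 kcal/mol for a reaction energy alone, both as sizes; in eight pairs out of ten the change is 0.7 kcal/mol or less; for the 354 pairs that can be ranked at M06-2X/def2-TZVP, the ranking at ωB97M-V/def2-TZVP is the same in 334, reversed in none and too close to call in 20; this pair was itself counted.

Looking ahead to the next pair of this class, carry the difference at M06-2X/def2-TZVP over unchanged; eight times out of ten the difference at ωB97M-V/def2-TZVP lies within 0.7 kcal/mol of that; in 334 of the 354 ranked pairs the lower member stays the same; one reaction energy alone shifts by 0.6 kcal/mol in the median, at least double the 0.3 kcal/mol of a difference; whether either level is right in itself, these counts do not say.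

The rule, applied to this pair, misses by 0.2 kcal/mol, within the 0.7 kcal/mol allowed; the 1,3-dioxolan-2-yl member stays the lower member, at M06-2X/def2-TZVP and at ωB97M-V/def2-TZVP.

How often such an estimate holds was counted on some computed cases of the class; for further cases it may hold less often.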